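`O[C@@H](CN[CH:8]=[O:2])[CH3:3]`

The bonds C3-C8 and O2-H3 have to be made and the bond C3-H3 has to be broken in `O[C@@H](CN[CH:8]=[O:2])[CH3:3]>>O[C@H]1CN[C@H:8]([OH:2])[CH2:3]1`: what is this step, and how large is its barrier?

In this step, as in every member of its class, a carbon-carbon bond forms, a hydrogen-oxygen bond forms, a carbon-hydrogen bond breaks and a carbon-oxygen double bond becomes a single bond; the members are steps that start from one molecule, all from two public data sets and recomputed here. In the steps of one class the same bonds change and the same ones share an atom; the members have at most 10 non-hydrogen atoms.

The reactant `[CH3:3][C@@H](O)CN[CH:8]=[O:2]` is a formamide whose nitrogen carries a hydroxypropyl chain. From the nitrogen the chain runs through a methylene group to a carbon with a hydroxyl group, and that carbon carries the methyl group C3. C3 bears three hydrogens, one of which is H3. C8 is the formyl carbon: it is bonded to the nitrogen, to one hydrogen and, by a double bond, to the carbonyl oxygen O2, which bears no hydrogen. C3 and C8 stand at the two ends of the chain, with the hydroxyl-bearing carbon, the methylene group and the nitrogen between them. At the saddle point C3, H3, O2 and C8 make up a ring of four atoms.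

The product `O[C@H]1CN[C@H:8]([OH:2])[CH2:3]1` is a pyrrolidine diol: the new bond C3-C8 closes a five-membered ring that holds the nitrogen. C8 now bears a hydroxyl group made of O2 and the former H3, along with one hydrogen, the ring nitrogen and C3, and C3 has become a ring methylene group.

The two barriers are taken from the minimum at the reactant end of the path; one level serves throughout, B3LYP-D3(BJ)/def2-SVP, for geometries and harmonic frequencies too; free energies are for an ideal gas at 1 atm, 298.15 K; in this class one molecule passes through the saddle point. A free energy of activation holds more than the electronic barrier: the changes in zero-point energy and thermal enthalpy, and the entropy change times minus the temperature. This step's barrier is 85.6 kcal/mol in electronic energy and 83.0 kcal/mol in free energy: a correction of -2.6 kcal/mol. Counted over 96 of the class's steps, the correction has a median of -2.3 kcal/mol; the middle four fifths reach from -3.3 kcal/mol to -1.1 kcal/mol; the step told here lies inside that range. On a further step of the class take 2.3 kcal/mol off the electronic barrier and keep a margin of 1.2 kcal/mol: that held in at least four of five counted steps. Here: 83.3 kcal/mol with the median correction, 83.0 kcal/mol by the calculation: 0.3 kcal/mol apart, inside the margin.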